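Notes to self on this step: `O=c1o[c:5](-c2ccccc2)[cH:4][cH:9][cH:3]1.OC[C:6]#[CH:8]>>O=C1O[C@:5]2(c3ccccc3)[CH:4]=[CH:9][C@H:3]1[CH:8]=[C:6]2CO`.

The forecaster thought the pyrone ring would act as the diene and the alkyne as the two-atom partner. It mistook C3 beside the lactone carbonyl for the electron-poor end of the diene, which in this pyrone is C5. It likewise mistook C5 with its ring oxygen and phenyl group for the electron-rich end, which is C3. The terminal carbon C8 should be the more exposed and more nucleophilic end of the alkyne. C5-C6 should form at a quaternary centre between the phenyl and hydroxymethyl groups. The forecaster expected C3-C8 to be the shorter of the two forming bonds at the saddle point. The forecaster argued that an alkyne with no activating group would be a sluggish partner. It reasoned that the ring would also pay a price on losing its cyclic conjugation. The count from the complex should also carry the cost of organising two molecules. With both bonds unfinished and the new ring only partly formed, the saddle point should be central.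

As drawn, from left to right, this step is a Diels-Alder reaction of a 2-pyrone with an alkyne. Partner A is `O=c1[cH:3][cH:9][cH:4][c:5](-c2ccccc2)o1`, which bears C3, C4, C5 and C9, and partner B is `[CH:8]#[C:6]CO`, which bears C6 and C8. From the drawing, two bonds form, C3-C8 and C5-C6, while C9-C4 rises to a double bond, C3-C9 and C4-C5 drop to single bonds, and C8-C6 drops from a triple to a double bond.

Now the saddle point. The calculation locates it with a single imaginary frequency of 481i cm-1, and the path runs in one stage. The optimised structure has a C3-C8 distance of 2.10 Å at the transition state; the forecast of 2.20 Å for C3-C8 is 0.10 Å longer than the calculated value and counts as a hit. Around the phenyl-bearing carbon C5 the structure has a C5-C6 distance of 2.35 Å; the forecast of 2.45 Å for C5-C6 is 0.10 Å longer than the calculated value and counts as a hit. The product end of the path has a C3-C8 distance of 1.52 Å at the product end of the path and a C5-C6 distance of 1.54 Å.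

How far have the bonds come? For that question, the bond orders are of Wiberg's kind, in the IAO basis and the charges are IAO charges, at B3LYP-D3(BJ)/def2-SVP. Inside the ring of partner A, the saddle point has a C9-C4 bond order of 1.48 at the transition state, a C4-C5 bond order of 1.33 and a C3-C9 bond order of 1.34. On partner B, the computed structure has a C8-C6 bond order of 2.41. Then the forming bonds: the bond order of C5-C6 at the transition state, 0.28, is smaller than that of C3-C8, 0.40. C3-C8 stands at 40% of its change in bond order at the transition state, and C5-C6 stands at 30% of its change in bond order. On average the two forming bonds stand at 35% of their change in bond order. The blind forecast that the transition state would be central does not hold: the saddle point is early.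

Now the energies. Unless something else is named, an energy here is a free energy (harmonic, 1 M) at ωB97M-V/def2-TZVP on geometries from B3LYP-D3(BJ)/def2-SVP in the gas phase, and a barrier is counted from the complex of the two partners. Between the two partners, the calculation puts a net charge of 0.02 e on partner A at the transition state and a net charge of -0.02 e on partner B at the transition state. Which orbital pair lies closer? The gap from the HOMO of partner B to the LUMO of partner A at B3LYP-D3(BJ)/def2-SVP, 5.2 eV, is smaller than the gap from the HOMO of partner A to the LUMO of partner B at B3LYP-D3(BJ)/def2-SVP, 6.7 eV.

Getting the two partners into shape costs energy: the electronic distortion energy of partner A at B3LYP-D3(BJ)/def2-SVP in the gas phase, 18.9 kcal/mol, is larger than that of partner B, 14.8 kcal/mol. Against that stands an electronic interaction energy of -15.9 kcal/mol between the two distorted partners at the transition state at B3LYP-D3(BJ)/def2-SVP in the gas phase. Past the saddle point, the step ends with a -23.6 kcal/mol reaction energy in free energy (harmonic, 1 M) between the minima at the two ends of the path at ωB97M-V/def2-TZVP//B3LYP-D3(BJ)/def2-SVP in the gas phase. For the climb itself, the calculation has a 17.9 kcal/mol barrier in electronic energy above the separated molecules at B3LYP-D3(BJ)/def2-SVP in the gas phase. The climb that I want to remember comes out as a 32.0 kcal/mol barrier in free energy (harmonic, 1 M) above the complex of the two partners at ωB97M-V/def2-TZVP//B3LYP-D3(BJ)/def2-SVP in the gas phase; the blind forecast of 29.0 kcal/mol for the barrier in free energy (harmonic, 1 M) above the complex of the two partners at ωB97M-V/def2-TZVP//B3LYP-D3(BJ)/def2-SVP in the gas phase lies 3.0 kcal/mol under the calculated value.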